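The ring in which the bonds change has to be found in the drawing: `C[B:8](C)[O:6][CH:1]=[CH2:2].C[C@H](F)[CH:7]=[O:3]>>C[C@H](F)[C@H:7]([CH2:2][CH:1]=[O:6])[O:3][B:8](C)C`. It holds six atoms: C2, C1, O6, B8, O3 and C7. O6 carries the boron, which bears two methyl groups, and C2 is the methylene end of the double bond to C1. C7 is the aldehyde carbon, O3 is its oxygen, and the carbon beside C7 bears fluorine and a methyl group. The step drawn here, read from left to right, is an aldol addition of a boron enolate to an aldehyde over a ring of six in which boron passes from the enolate's oxygen to the aldehyde's. Two bonds form, C2-C7 and B8-O3, and one breaks, O6-B8. C1-O6 rises to a double bond, while C2-C1 and O3-C7 each drop to a single bond. At the saddle point the six atoms lie in a chair.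

How high is that saddle point? The question is empty until two things are known: which kind of energy is meant, and where the count starts. As a convention for what comes next, energies are given in electronic energy at ωB97M-V/def2-TZVP//B3LYP-D3(BJ)/def2-SVP in the gas phase and a barrier is counted from the separated molecules, unless something else is named. The calculation gives a barrier of 4.1 kcal/mol in electronic energy above the separated molecules at ωB97M-V/def2-TZVP//B3LYP-D3(BJ)/def2-SVP in the gas phase.

What happens to that figure when the molecules are allowed to vibrate? Zero-point energy is the vibrational energy that a molecule keeps even in its lowest vibrational state. Once this term is included, the saddle point stands at a barrier of 6.6 kcal/mol in electronic energy with zero-point energy above the separated molecules at ωB97M-V/def2-TZVP//B3LYP-D3(BJ)/def2-SVP in the gas phase. Enthalpy is the next kind to ask about, and for it the calculation has a barrier of 5.3 kcal/mol in enthalpy above the separated molecules at ωB97M-V/def2-TZVP//B3LYP-D3(BJ)/def2-SVP in the gas phase.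

And free energy? Here the computed saddle point carries a barrier of 21.6 kcal/mol in free energy (harmonic, 1 atm) above the separated molecules at ωB97M-V/def2-TZVP//B3LYP-D3(BJ)/def2-SVP in the gas phase. A sceptic then asks how the low modes were handled, since that is a separate choice. Treating them by the other recipe yields a barrier of 21.4 kcal/mol in free energy (low modes after Grimme, 1 atm) above the separated molecules at ωB97M-V/def2-TZVP//B3LYP-D3(BJ)/def2-SVP in the gas phase. The standard state is one more choice to check. Changing it brings a barrier of 19.7 kcal/mol in free energy (harmonic, 1 M) above the separated molecules at ωB97M-V/def2-TZVP//B3LYP-D3(BJ)/def2-SVP in the gas phase. With both choices changed, the figure is a barrier of 19.5 kcal/mol in free energy (low modes after Grimme, 1 M) above the separated molecules at ωB97M-V/def2-TZVP//B3LYP-D3(BJ)/def2-SVP in the gas phase.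

So far every count has begun at the separated molecules. Is there another place to begin? The two partners can meet in a complex, and that complex is a starting point of its own. Counted from there, the calculation arrives at a barrier of 10.0 kcal/mol in electronic energy above the complex of the two partners at ωB97M-V/def2-TZVP//B3LYP-D3(BJ)/def2-SVP in the gas phase. The free-energy counterpart is a barrier of 14.9 kcal/mol in free energy (harmonic, 1 M) above the complex of the two partners at ωB97M-V/def2-TZVP//B3LYP-D3(BJ)/def2-SVP in the gas phase.

How far apart do the two zeros lie? Counted from the complex of the two partners the barrier in electronic energy at B3LYP-D3(BJ)/def2-SVP in the gas phase is 8.8 kcal/mol higher than counted from the separated molecules. Keep basis-set superposition in mind: with a double-zeta basis, partners that sit close use each other's basis functions, so the complex and the saddle point both come out a few kcal/mol too low relative to the separated molecules.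

Where does the step lead?

The path has a -23.9 kcal/mol reaction energy in electronic energy between the minima at the two ends of the path at ωB97M-V/def2-TZVP//B3LYP-D3(BJ)/def2-SVP in the gas phase.

It also has a -22.7 kcal/mol reaction energy in electronic energy between the minima at the two ends of the path at B3LYP-D3(BJ)/def2-SVP in the gas phase.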